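`Cl[C:6]#[N+:8][N-:4]c1ccccc1.c1coc([CH:5]=[O:9])n1`

The ring where the bonds change has five atoms, C6, N8, N4, C5 and O9, and all five are present on the left of `Cl[C:6]#[N+:8][N-:4]c1ccccc1.c1coc([CH:5]=[O:9])n1>>Cl[C:6]1=[N:8][N:4](c2ccccc2)[C@H:5](c2ncco2)[O:9]1`.

The step drawn here, read from left to right, is a 1,3-dipolar cycloaddition of a nitrile imine to a carbonyl group.

Left side, first molecule: `Cl[C:6]#[N+:8][N-:4]c1ccccc1`, with an open chain of three atoms, C6, N8 and N4. Chlorine sits on C6 and a phenyl group on N4. As drawn, C6-N8 is a triple bond, N8 carries a formal positive charge and N4 a formal negative charge.

Second molecule: `[O:9]=[CH:5]c1ncco1`, an oxazole ring with an aldehyde group on the ring carbon between the ring oxygen and the ring nitrogen. C5 is the aldehyde carbon and O9 the aldehyde oxygen, joined by the double bond O9-C5.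

Right side: one molecule, `Cl[C:6]1=[N:8][N:4](c2ccccc2)[C@H:5](c2ncco2)[O:9]1`. C6-O9 is a new bond, joining the aldehyde oxygen to the carbon that bears chlorine. N4-C5 is the other new bond, joining the nitrogen that bears phenyl to the aldehyde carbon. C6-N8 drops to a double bond. O9-C5 drops to a single bond. Both formal charges are gone, and the product is drawn neutral. C5, which holds the oxazole ring, is a stereocentre in the product, drawn as one configuration.

Energies, geometries and harmonic frequencies alike come from B3LYP-D3(BJ)/def2-SVP, gas phase; in this class two molecules become one; both reaction energies are taken between the separate, relaxed molecules of the two sides, the reactant side's energy being taken off the product side's; each species counts as an ideal gas at 1 atm, 298.15 K. This step's reaction energy: -52.9 kcal/mol in electronic energy, -35.3 kcal/mol in free energy; the correction is +17.6 kcal/mol. +14.4 kcal/mol is the entropy term by itself: two freely moving molecules have become one, which trades translation and rotation for vibration; the remaining +3.2 kcal/mol of the correction comes from zero-point energy and thermal enthalpy. Whatever the class, over 22,021 computed steps in which two molecules become one, the largest with 28 non-hydrogen atoms, +18.1 kcal/mol is the median correction, and from +16.1 kcal/mol to +19.7 kcal/mol lie four in five; without a class to go by, the estimate is the electronic reaction energy plus 18.1 kcal/mol, give or take 2.0 kcal/mol. That margin comes from the classes counted, most of them cycloadditions, and does not hold for every class: many steps that join two molecules add only about 15 kcal/mol. Narrowed to this class (67 counted steps) the median correction is +19.0 kcal/mol and four in five fall between +17.7 kcal/mol and +20.1 kcal/mol; this step's own correction lies under that range. On a further step of the class the estimate of the reaction energy in free energy is its electronic reaction energy plus 19.0 kcal/mol, give or take 1.3 kcal/mol, that range's farthest reach from its median; both margins are on the correction between the two kinds of energy, neither on the level's own error. On this step, by the count of molecules alone, -52.9 kcal/mol plus 18.1 kcal/mol gives -34.8 kcal/mol, 0.5 kcal/mol from the computed -35.3 kcal/mol: inside the count's margin of 2.0 kcal/mol. By the class's median, -52.9 kcal/mol plus 19.0 kcal/mol, the estimate for this step is -33.9 kcal/mol: a gap of 1.4 kcal/mol to the computed -35.3 kcal/mol, outside the class's margin of 1.3 kcal/mol; on this step the rule by the count of molecules is the closer of the two.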